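Notes to self on the silyl shift in `COC[C@@H:9]([C:5](C)=[O:8])[Si:2](C)(C)C`. The bonds as drawn: Si2-O8 forms and Si2-C9 breaks. Alongside that, C9-C5 rises to a double bond and C5-O8 drops to a single bond. With labels the whole thing is `COC[C@@H:9]([C:5](C)=[O:8])[Si:2](C)(C)C>>COC/[CH:9]=[C:5](/C)[O:8][Si:2](C)(C)C`. The trimethylsilyl group starts on C9, the carbon next to the carbonyl carbon C5, and ends on the carbonyl oxygen O8, giving the silyl enol ether `COC/[CH:9]=[C:5](/C)[O:8][Si:2](C)(C)C`. Only one molecule is involved, and the silicon travels from one end of the C9, C5, O8 chain to the other.

What I want to pin down: how high is the barrier for this shift? From which starting point is it counted? And how does the number change when the same geometries are evaluated at other levels?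

Convention before any number: energies are given in electronic energy at ωB97M-V/def2-TZVP//B3LYP-D3(BJ)/def2-SVP in the gas phase, unless something else is named, and a barrier is counted from the reactant at its lowest located minimum.

With that convention, the shift has a 33.0 kcal/mol barrier in electronic energy above the reactant at its lowest located minimum at ωB97M-V/def2-TZVP//B3LYP-D3(BJ)/def2-SVP in the gas phase. This is the number I mean when I write down the barrier without comment.

There is a second starting point to keep apart from it. Following the path back from the saddle point ends in a minimum of its own, and counting from there the calculation finds a 31.9 kcal/mol barrier in electronic energy above the minimum at the reactant end of the path at ωB97M-V/def2-TZVP//B3LYP-D3(BJ)/def2-SVP in the gas phase. Same saddle point, two zeros, two numbers; always note which one is being quoted.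

Now the level of theory, geometries kept as they are. The geometry's own level yields a 37.0 kcal/mol barrier in electronic energy above the reactant at its lowest located minimum at B3LYP-D3(BJ)/def2-SVP in the gas phase. Against that reference, going from B3LYP-D3(BJ)/def2-SVP to ωB97X-D/def2-SVP//B3LYP-D3(BJ)/def2-SVP, in electronic energy in the gas phase, raises the barrier, counted from the reactant at its lowest located minimum, by 1.5 kcal/mol. Likewise, going from B3LYP-D3(BJ)/def2-SVP to ωB97X-D/6-311+G(d,p)//B3LYP-D3(BJ)/def2-SVP, in electronic energy in the gas phase, raises the barrier, counted from the reactant at its lowest located minimum, by 1.6 kcal/mol. Side by side for later look-up: on the geometries optimised at B3LYP-D3(BJ)/def2-SVP, the saddle point's and those of the minima on both sides, the barrier in electronic energy above the reactant at its lowest located minimum in the gas phase comes to 37.0 kcal/mol at B3LYP-D3(BJ)/def2-SVP, 38.6 kcal/mol at ωB97X-D/6-311+G(d,p), 38.5 kcal/mol at ωB97X-D/def2-SVP and 33.0 kcal/mol at ωB97M-V/def2-TZVP.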